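What does this bicyclic ketone become when its carbonyl bridge leaves, and which bonds change between which atoms? On the left of `CC(C)[C:3]1=[C:5](C)[C@@H:6]2CC[C@H:2]1[C:4]2=[O:9]>>CC(C)[C:3]1=[CH:2]CC[CH:6]=[C:5]1C.[C-:4]#[O+:9]`, the carbonyl carbon C4 sits between C2 and C6, and next to those two atoms stand C3, bearing an isopropyl group, and C5, bearing a methyl group. The step drawn here, read from left to right, is a cheletropic loss of carbon monoxide from a cyclic ketone to a diene. The ketone is a single molecule whose six-membered carbon ring is spanned by a bridge of one carbonyl carbon. C2 and C6 each also bear one hydrogen and one methylene group, the two methylene groups are bonded to each other, and a double bond joins C3 to C5. Two molecules stand on the right. One is the diene, a six-membered ring with two double bonds. The other is carbon monoxide, made of C4 and O9, with a formal negative charge on C4 and a formal positive charge on O9. The bonds C2-C4 and C6-C4 break, and no bond forms between atoms that stand apart on the left. C2-C3 rises to a double bond, as does C5-C6, while C3-C5 drops to a single bond. C4-O9 rises from a double bond to a triple bond. Reaction energies are differences between the separate, relaxed molecules of the two sides; only the level of the energy changes: the geometries are those of B3LYP-D3(BJ)/def2-SVP; electronic energies in the gas phase are used throughout. The reaction energy of this step is 13.9 kcal/mol at B3LYP-D3(BJ)/def2-SVP, 10.4 kcal/mol at ωB97M-V/def2-TZVP; the shift is -3.5 kcal/mol. Over 454 counted steps of this class, the same change of level shifts the reaction energy by -4.6 kcal/mol in the median, by -6.5 kcal/mol to -3.4 kcal/mol in eight of ten; this step is among those counted and lies inside that span. With a further step of this class in hand, the reaction energy at ωB97M-V/def2-TZVP is estimated as the one at B3LYP-D3(BJ)/def2-SVP less 4.6 kcal/mol; the margin is 1.9 kcal/mol (how far the span above reaches from its median); that margin is on the change of level alone. This step by the rule: 13.9 kcal/mol less 4.6 kcal/mol comes to 9.3 kcal/mol; at ωB97M-V/def2-TZVP the calculation gives 10.4 kcal/mol; the difference, 1.1 kcal/mol, is inside the margin.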